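The 3-furyl member: `COC(=O)[CH:3]=[N+:7]=[N-:6].c1cc(C[C:8]#[CH:9])co1>>COC(=O)[C@@H:3]1[N:7]=[N:6][C:8](Cc2ccoc2)=[CH:9]1`. The oxazol-2-yl member: `COC(=O)[CH:3]=[N+:7]=[N-:6].c1coc(C[C:8]#[CH:9])n1>>COC(=O)[C@H:3]1[N:7]=[N:6][C:8](Cc2ncco2)=[CH:9]1`.

The two reactions drawn here belong to one class: read from left to right, each is a 1,3-dipolar cycloaddition of a diazo compound to an alkyne.

The single change between the two lies in the ring at the end of the alkyne's side chain. The 3-furyl member carries a furan, joined through a ring carbon that has no bond to the ring oxygen. The oxazol-2-yl member carries an oxazole, joined through the ring carbon that stands between its oxygen and its nitrogen. In both members this ring hangs on a methylene carbon, and that methylene is bonded to C8. The methylene is next to a reacting atom, and the changed ring is one atom further off.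

The other partner is the same in both: methyl diazoacetate, with the ester group and one hydrogen on C3, then N7 with a formal plus charge, then N6 with a formal minus charge. The alkyne is terminal: C9 bears a hydrogen and C8 bears the methylene.

Two bonds form: C3-C9 and N6-C8. No bond is drawn as breaking. C3-N7 drops to a single bond, and C9-C8 drops to a double bond. Each product is a neutral ring of five atoms, running C3, N7, N6, C8, C9, with a double bond between N7 and N6. C3 keeps the ester group and its hydrogen, and C8 keeps the methylene with its furan or oxazole.

No lower barrier is named where the two lie within 1.0 kcal/mol; every barrier below is an electronic energy in the gas phase; both members' barriers are counted from the separated molecules; both levels use one set of geometries, optimised at B3LYP-D3(BJ)/def2-SVP.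

The 3-furyl member comes to a barrier of 21.9 kcal/mol at B3LYP/def2-SVP, the oxazol-2-yl member to one of 20.8 kcal/mol: the oxazol-2-yl member has the lower barrier, by 1.1 kcal/mol.

The 3-furyl member's barrier stands at 13.9 kcal/mol and the oxazol-2-yl member's at 14.7 kcal/mol at B3LYP-D3(BJ)/def2-SVP; with 0.8 kcal/mol between the two, the barriers are too close to call.

The change from B3LYP/def2-SVP to B3LYP-D3(BJ)/def2-SVP moves the 3-furyl member's barrier by -8.0 kcal/mol and the oxazol-2-yl member's by -6.1 kcal/mol; the gap, the oxazol-2-yl member's barrier less the 3-furyl member's, goes from -1.1 kcal/mol to +0.8 kcal/mol: a move of 1.9 kcal/mol.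

Among 327 counted pairs that 313 reactions of the class form, 6.9 kcal/mol is the median size of a barrier's move and 0.7 kcal/mol that of a gap's; eight of ten gaps move by 1.8 kcal/mol or less; among the 238 pairs with a called gap at B3LYP/def2-SVP the order is the same at B3LYP-D3(BJ)/def2-SVP for 184, the other way round for 11 and too close to call for 43; this pair is one of those counted.

If a further pair of this class is in question, take the gap at B3LYP/def2-SVP as the estimate of the gap at B3LYP-D3(BJ)/def2-SVP, usually to within 1.8 kcal/mol; a barrier by itself moves by 6.9 kcal/mol in the median, at least twice as far as a gap (0.7 kcal/mol); these numbers are on the change of level alone, not on how true either level is.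

The gap of this pair moves by 1.9 kcal/mol, which lies beyond the 1.8 kcal/mol that covers eight cases of ten; the pair's order, called at B3LYP/def2-SVP, comes too close to call at B3LYP-D3(BJ)/def2-SVP.

How often such an estimate holds was counted on some computed cases of the class; for further cases it may hold less often.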